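`[Pd+:4](<-[OH:6][B-:3](O)([c:5]1sccc1)O)([c:1]1c(nn(C)c1)/C=N/Nc1c2c(c(C(F)(F)F)ccc2)nc(c1)C(F)(F)F)<-[P:2](c1ccccc1)(C)C`

Next to the metal we find the pyrazole ring, held on Pd4 through C1, with its side arm running out to a quinoline that carries trifluoromethyl groups, and the hydroxyl oxygen O6, which links Pd4 to B3. Here is the step on our board: `[Pd+:4](<-[OH:6][B-:3](O)([c:5]1sccc1)O)([c:1]1c(nn(C)c1)/C=N/Nc1c2c(c(C(F)(F)F)ccc2)nc(c1)C(F)(F)F)<-[P:2](c1ccccc1)(C)C>>[Pd:4](<-[OH:6][B:3](O)O)([c:5]1sccc1)(<-[P:2](c1ccccc1)(C)C)[c:1]1c(nn(C)c1)/C=N/Nc1cc(nc2c(cccc21)C(F)(F)F)C(F)(F)F`. What happens here is a transmetalation from a bound boronate. We mark the positive charge on Pd4 and the negative charge on B3, which carries O6 and its own hydroxyl groups, while C5 belongs to a thiophene ring and sits beside its sulfur. At the start C5 is bound to B3 and already reaches the fourth site on Pd4. The phosphine is dimethylphenylphosphine, bound through P2. The origin of structures and energies is OrbMol v2, which is a neural network potential.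

The forecaster, with only the drawing in hand, reasoned that the oxygen bridge held the boronate against the cationic metal, which made the transfer an internal one through a compact ring of palladium, oxygen, boron and carbon. The thienyl carbon belonged to an electron-rich ring and already leaned on palladium through its pi cloud, and the anionic boronate offered a weak, strongly nucleophilic carbon–boron bond to an electrophilic cation, all of which pointed to an easy transfer. Against this the forecaster set the strong phosphine donor that would end up opposite C5, the tension in the small ring, and the charge pairing that stabilised the starting contact in the gas phase, with perhaps some extra help from the electron-poor quinoline tail. A neutral boric acid held through O6 looked like a clearly downhill finish. The barrier was pictured as moderate, and below that of a plain phenyl group, thienyl being a ready migrator. The saddle point was placed early to central, with the forming bond only somewhat stretched past its final length, the carbon–boron bond drawn out, and boron tilting toward planarity.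

We start the board with the shape of the saddle. At the transition state the four atoms on Pd4 pair off, C5 across from P2 and O6 across from C1. At the transition state the angle C1-Pd4-O6 comes to 169°; it is 172° in the first minimum and 169° in the second minimum. Now the bonds in play. The bond Pd4-C5 is completed, and C5-B3 is lost. How far along is the new bond? Pd4-C5 stands at 2.11 Å in the transition structure, against 2.31 Å in the first minimum and 2.04 Å in the second minimum. The forecast of 2.25 Å for the forming bond at the saddle point ended up 0.14 Å too long. And the old one? C5-B3 runs from 1.66 Å in the first minimum to 2.06 Å at the saddle point. The guess for the breaking bond at the saddle point, 1.85 Å, ended up 0.21 Å too short. What do the oxygen links do meanwhile? In the first minimum B3-O6 is 1.54 Å, at the transition state 1.46 Å, in the second minimum 1.40 Å. Pd4-O6 is 2.12 Å in the first minimum and 2.17 Å at the saddle point. And the groups that stay on the metal? Pd4-P2 moves from 2.22 Å in the first minimum to 2.29 Å at the saddle and to 2.34 Å in the second minimum. Pd4-C1 measures 1.97 Å at the transition state, against 1.98 Å in the first minimum and 1.97 Å in the second minimum. Then we turn to the energies. The scale is gas-phase electronic energy, from the starting form, unless said otherwise. On this scale we reach a saddle point 8.8 kcal/mol above the start in electronic energy. The path was followed from one initial conformer. The guess for the barrier in electronic energy, 11.0 kcal/mol, lay 2.2 kcal/mol too high. Adding the thermal terms, we write down a free energy barrier of 7.5 kcal/mol at 298 K (low modes after Grimme). The potential was built to copy ωB97M-V with def2-TZVPD. The end lies at -0.6 kcal/mol in electronic energy against the start, which counts as level. In free energy at 298 K, the end minus the start is -1.8 kcal/mol. At this level of theory, the step is less downhill on both measures than the forecaster expected. Only this one step of the cycle was calculated.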